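The reactant `[H]/[N:3]=[C:8](\C)[CH:2]=[C:9]=C` is an open chain. N3 bears one hydrogen and is doubly bonded to C8. C8 carries a methyl group and is singly bonded to C2. C2 bears one hydrogen and is doubly bonded to C9, and C9 is the central carbon of an allene whose other end is a methylene group.

What has to happen to reach `C=[C:9]1[NH:3][C:8](C)=[CH:2]1`? N3 and C9 stand at the two ends of the chain N3, C8, C2, C9, and in the product they are joined. N3-C9 forms, and the product is a ring with an exocyclic methylene group on C9. Inside the chain, C2-C9 drops to a single bond, C8-C2 rises to a double bond, and C8-N3 drops to a single bond. The hydrogen stays on N3 and the methyl group stays on C8.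

What shape does the saddle point have? In the calculation the reacting atoms form a ring of four atoms there. The saddle point and the minima on both sides of it were optimised at B3LYP-D3(BJ)/def2-SVP, and every other level enters as a single point on those structures.

How high is the barrier, and how much does the number depend on the level that is named with it? A convention comes before any energy: barriers are counted from the minimum at the reactant end of the path; unless something else is named they are given in electronic energy, in the gas phase, at B3LYP-D3(BJ)/def2-SVP.

With the levels taken in turn, keeping the structures of the saddle point and of the minima on both sides as B3LYP-D3(BJ)/def2-SVP gave them, the barrier in electronic energy above the minimum at the reactant end of the path in the gas phase is 33.6 kcal/mol at B3LYP-D3(BJ)/def2-SVP, 33.8 kcal/mol at B3LYP/def2-SVP, 36.1 kcal/mol at M06-2X/def2-TZVP and 34.8 kcal/mol at ωB97M-V/def2-TZVP.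

What lies between the two ends of the path? The geometry's own level yields a reaction energy of 3.5 kcal/mol in electronic energy between the minima at the two ends of the path at B3LYP-D3(BJ)/def2-SVP in the gas phase. The next level has a reaction energy of 3.2 kcal/mol in electronic energy between the minima at the two ends of the path at B3LYP/def2-SVP//B3LYP-D3(BJ)/def2-SVP in the gas phase. Then comes a reaction energy of 3.3 kcal/mol in electronic energy between the minima at the two ends of the path at M06-2X/def2-TZVP//B3LYP-D3(BJ)/def2-SVP in the gas phase. The remaining single points lead to a reaction energy of 3.1 kcal/mol in electronic energy between the minima at the two ends of the path at ωB97M-V/def2-TZVP//B3LYP-D3(BJ)/def2-SVP in the gas phase.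

How does each barrier stand against that of the geometry's own level? For this saddle point, going from B3LYP-D3(BJ)/def2-SVP to B3LYP/def2-SVP//B3LYP-D3(BJ)/def2-SVP, in electronic energy in the gas phase, moves the barrier, counted from the minimum at the reactant end of the path, by 0.2 kcal/mol, which counts as about the same. On the same structures, going from B3LYP-D3(BJ)/def2-SVP to M06-2X/def2-TZVP//B3LYP-D3(BJ)/def2-SVP, in electronic energy in the gas phase, raises the barrier, counted from the minimum at the reactant end of the path, by 2.5 kcal/mol. Finally, going from B3LYP-D3(BJ)/def2-SVP to ωB97M-V/def2-TZVP//B3LYP-D3(BJ)/def2-SVP, in electronic energy in the gas phase, raises the barrier, counted from the minimum at the reactant end of the path, by 1.1 kcal/mol.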